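`Clc1ccc([N:6]=[N+:1]=[N-:9])cc1.COC(=O)C[C:2]#[CH:3]>>COC(=O)C[c:2]1[n:9][n:1][n:6](-c2ccc(Cl)cc2)[cH:3]1`

`N#CC[N:6]=[N+:1]=[N-:9].COC(=O)C[C:2]#[CH:3]>>COC(=O)C[c:2]1[n:9][n:1][n:6](CC#N)[cH:3]1`

The two reactions shown share their class: either one, taken from left to right as drawn, is a 1,3-dipolar cycloaddition of an azide to an alkyne.

The single change between the two structures is the group on N6: a 4-chlorophenyl group in the 4-chlorophenyl member, a cyanomethyl group in the cyanomethyl member. The left-hand side of each reaction holds two separate molecules. One is the azide, a chain of three nitrogens, N6, N1 and N9, drawn with a positive formal charge on N1 and a negative one on N9. The other, the same in both members, is a terminal alkyne: C3 carries a hydrogen, C2 carries a methylene linked to a methyl ester group, and C2 and C3 share a triple bond.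

The right-hand side holds one molecule. Both members have the same two new bonds there, N6-C3 and N9-C2. The ring they close has five atoms, three nitrogens and two carbons. No bond of the left-hand side is lost outright: N1 stays bonded to N9 and C2 to C3, now as neighbours in that ring, and the triple bond and the formal charges are gone.

The changed group sits directly on N6 on both sides, and N6 is one of the atoms that takes a new bond. In the 4-chlorophenyl member a carbon of the benzene ring is bonded to N6, with the chlorine para to that carbon. In the cyanomethyl member a methylene carbon is bonded to N6 and carries the cyano group.

Reactants and products keep the structures optimised at B3LYP-D3(BJ)/def2-SVP, at whichever level their energy is computed; lower means further towards the negative; at 1.0 kcal/mol or less apart, two reaction energies are too close to call; both reaction energies are defined alike: the difference between the separate, relaxed molecules of the two sides, with the left-hand side subtracted; what is compared throughout is the electronic reaction energy in the gas phase.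

For the reaction energy at B3LYP-D3(BJ)/def2-SVP the calculation returns -74.5 kcal/mol for the 4-chlorophenyl member and -77.5 kcal/mol for the cyanomethyl member: a difference of 3.0 kcal/mol, and the cyanomethyl member lies lower.

At ωB97M-V/def2-TZVP, -74.8 kcal/mol is computed as the reaction energy of the 4-chlorophenyl member, -76.7 kcal/mol as that of the cyanomethyl member, so that the cyanomethyl member lies 1.9 kcal/mol lower.

The difference, the cyanomethyl member's reaction energy less the 4-chlorophenyl member's, is what a formal exchange would cost or give: the cyanomethyl member's reaction forwards together with the 4-chlorophenyl member's backwards.

Putting ωB97M-V/def2-TZVP in place of B3LYP-D3(BJ)/def2-SVP shifts the 4-chlorophenyl member's reaction energy by -0.3 kcal/mol and the cyanomethyl member's by +0.8 kcal/mol; the difference reads -3.0 kcal/mol at B3LYP-D3(BJ)/def2-SVP and -1.9 kcal/mol at ωB97M-V/def2-TZVP and so changes by 1.1 kcal/mol.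

For 697 counted pairs from 504 reactions of the class, the median sizes are 0.6 kcal/mol for the shift of a reaction energy and 0.4 kcal/mol for the change of a difference; in eight pairs out of ten the change stays at 0.8 kcal/mol or less; ranking is possible at B3LYP-D3(BJ)/def2-SVP for 438 pairs: at ωB97M-V/def2-TZVP the ranking comes out the same in 398, opposite in none, too close to call in 40; this pair was itself counted for the class.

For one more pair from the class, no correction is applied: the difference at B3LYP-D3(BJ)/def2-SVP is taken over at ωB97M-V/def2-TZVP, and eight times out of ten that misses by 0.8 kcal/mol or less; of the 438 ranked pairs the ranking survives in 398; one reaction energy alone shifts by 0.6 kcal/mol in the median, more than the 0.4 kcal/mol of a difference but short of double; the 0.8 kcal/mol reflects how the differences scatter, not how accurate either level is.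

For this pair the rule is off by 1.1 kcal/mol, a miss outside the 0.8 kcal/mol that covers eight pairs in ten; and the cyanomethyl member keeps the lower reaction energy from B3LYP-D3(BJ)/def2-SVP to ωB97M-V/def2-TZVP.

How often such an estimate holds was counted on some computed cases of the class; for further cases it may hold less often.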